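Which bonds have to be made and broken in `CC[CH:6]=[N+:5]=[N-:2].CC(C)(C)[C:1]#[C:9]C>>CC[C@H:6]1[N:5]=[N:2][C:1](C(C)(C)C)=[C:9]1C`? C6-C9 and N2-C1 have to form, and no bond breaks outright. C6-N5 drops to a single bond, and C9-C1, a triple bond in the alkyne, becomes a double bond.

The step drawn here, read from left to right, is a 1,3-dipolar cycloaddition of a diazo compound to an alkyne.

What does each molecule bring to the reacting atoms? In `CC[CH:6]=[N+:5]=[N-:2]`, C6 bears an ethyl group and one hydrogen and is doubly bonded to N5. N5 stands between C6 and the end atom N2, with a formal positive charge on N5 and a formal negative charge on N2. In `C[C:9]#[C:1]C(C)(C)C`, C1 bears a tert-butyl group and C9 bears a methyl group.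

Which ends meet? The carbon end of the diazo compound, C6, joins the methyl-bearing C9, and its nitrogen end, N2, joins the tert-butyl-bearing C1.

What is new in the product? `CC[C@H:6]1[N:5]=[N:2][C:1](C(C)(C)C)=[C:9]1C` has a five-membered ring with no formal charges, and C6 now carries four different substituents: hydrogen, the ethyl group, N5 and C9.

On geometries from B3LYP-D3(BJ)/def2-SVP throughout: electronic energies in the gas phase, with barriers from the complex of the two partners.

From M06-2X/def2-TZVP to ωB97M-V/def2-TZVP this step's barrier goes from 22.8 kcal/mol to 21.3 kcal/mol: by -1.5 kcal/mol.

Among the 54 steps of its class computed alike the median move is -1.5 kcal/mol; between -2.1 kcal/mol and -1.1 kcal/mol lie eight of ten: this step lies inside that span.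

Take what M06-2X/def2-TZVP gives for the barrier of a next step computed alike, add the class's median, and the result estimates the ωB97M-V/def2-TZVP barrier within an allowance of 0.6 kcal/mol: it held in eight of ten or more of these steps.

Left as it stands, this step's 22.8 kcal/mol at M06-2X/def2-TZVP lies 1.5 kcal/mol from its barrier at ωB97M-V/def2-TZVP; adding the median gives 21.3 kcal/mol and leaves 0.0 kcal/mol: within the allowance.

This step is itself among the 54 steps counted.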